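Three bonds have to change partners in `O=[N+]([O-])c1ccc([C@@H:11]2[CH:9]=[CH:4][CH2:5][CH:7]=[CH:6]2)cc1>>O=[N+]([O-])c1ccc(-[c:11]2[cH:9][cH:4][cH:5][cH:7][cH:6]2)cc1.[H][H]`: H11-H5 has to be made, and H11-C11 and C5-H5 have to be broken. As drawn, from left to right, this step is a loss of dihydrogen from a cyclohexa-1,4-diene to an arene.

The starting material is `O=[N+]([O-])c1ccc(C2C=CCC=C2)cc1`: a six-membered carbon ring with two carbon-carbon double bonds, joined by a single bond to a benzene ring that carries a nitro group. The products are `O=[N+]([O-])c1ccc(-c2ccccc2)cc1`, a nitrobiphenyl, and dihydrogen, `[H][H]`. One molecule goes in, two come out, and no other reagent is drawn.

Walk round the labelled ring: C11, C9, C4, C5, C7, C6, and back to C11. The double bonds of the reactant are C9-C4 and C7-C6. That leaves C11 and C5 as the two saturated ring atoms, with two ring atoms between them on either route: C9 and C4 on one side, C6 and C7 on the other. C11 carries one hydrogen, H11, and the nitrophenyl group, the one substituent on this ring. C5 is a methylene carbon: it carries H5 and a second hydrogen, which stays on it through to the product. C9, C4, C7 and C6 each carry one hydrogen and nothing else, so both saturated carbons have alkene carbons as neighbours. On the benzene ring, the nitro group stands para to the carbon bonded to C11.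

Now the account of the step. H11-C11 breaks and C5-H5 breaks, one hydrogen leaving each saturated carbon, and H11-H5 forms between those two hydrogens. In the same step the ring bonds rearrange: C11-C9, C11-C6, C4-C5 and C5-C7 gain double-bond character, while C9-C4 and C7-C6 lose double-bond character. In the product, all the bonds of this ring are drawn as arene bonds. C11 ends up with no hydrogen, still bonded to the nitrophenyl ring, and C5 keeps its one remaining hydrogen. The nitro group and its benzene ring are drawn alike on both sides of the arrow, and the bond that joins that ring to C11 is a single bond on both sides as well.

At B3LYP-D3(BJ)/def2-SVP in the gas phase: electronic energies, counted from the minimum at the reactant end of the path; a bond's progress is the share made of its change in Wiberg bond order between the path's two ends. The step has a barrier of 45.5 kcal/mol and a reaction energy of -6.2 kcal/mol. The saddle point in numbers: H11-H5 1.05 Å (bond order 0.40), H11-C11 1.50 Å (bond order 0.46) and C5-H5 1.46 Å (bond order 0.48). There the three forming and breaking bonds have come 46% of their way on the mean; in its class, 45 steps computed alike, the median is 47% and eight of ten lie between 46% and 48%: this step lies at the lower edge of that span, within a point of its end. Of these steps the half with a reaction energy of -3.4 kcal/mol or under has its saddle points at a median of 46%, the other half at 48%: in this class the bonds have come less far at the saddle points of the more downhill steps; this step is of the more downhill half. Beside two other classes computed alike, from the most downhill on, each with its median reaction energy and the median of how far the bonds have come at its saddle points: a 1,3-dipolar cycloaddition of an azomethine ylide to an alkyne, 123 steps: -67.2 kcal/mol, 21%; a [2+2] cycloaddition of two ketenes to a cyclobutane-1,3-dione, 68 steps: -27.8 kcal/mol, 39%; this step's class, 45 steps: -3.4 kcal/mol, 47%. In this step's class the bonds have come within one point of the class's median in eight of ten or more of the steps: so much to allow for on a next step of the class; less far the more downhill that next step is.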